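`C/[CH:3]=[C:1](\C)[N:4]=[N+:7]=[N-:2]`

I start with the ring. Five atoms take part: C3, C1, N4, N7 and N2. In the reactant `C/[CH:3]=[C:1](\C)[N:4]=[N+:7]=[N-:2]` they make an open chain. C3 sits at one end and carries a methyl group and a hydrogen. C1 is its neighbour and carries the other methyl group. Then comes the azide: N4 is attached to C1, N7 is the middle nitrogen with the formal positive charge, and N2 is the terminal nitrogen with the formal negative charge. In the product `C[CH:3]1[N:2]=[N:7][N:4]=[C:1]1C` the two chain ends are joined, so the chain has become a ring of five atoms.

I go through the bonds as drawn. C3-N2 forms; it is the only new bond, and it closes the ring. C3-C1 is a double bond in the reactant and drops to a single bond. C1-N4 is a single bond in the reactant and rises to a double bond. N7-N4 is a double bond in the reactant and drops to a single bond. No bond breaks outright. The formal charges on N7 and N2 are gone in the product.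

I write down what is open. Where on the path does the transition state lie? How long is the ring-closing bond there? How high is the barrier? Does the path run in one stage or in several? And where does the molecule stand near the product end?

I need two conventions. For the bonds: the bond orders are of Wiberg's kind, in the IAO basis. For the energies: barriers are counted from the minimum at the reactant end of the path; unless something else is named they are given in electronic energy, in the gas phase, at B3LYP-D3(BJ)/def2-SVP.

I take the shape of the path as my opening item. The calculation says that the path has a single stage. That leaves me a single saddle point to locate.

Now I go to the top. What I watch is the gap between the two chain ends, C3 and N2. The calculation finds that at 35% of the stretch of the path in which the bonds change the electronic energy at B3LYP-D3(BJ)/def2-SVP in the gas phase is 33.5 kcal/mol above the minimum at the reactant end of the path, with C3-N2 at 2.22 Å (bond order 0.41). As for its place, judged by how far the bond changes have come, the transition state is early.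

I fix the barrier next. For this ring closure the calculation gives a barrier of 33.5 kcal/mol in electronic energy above the minimum at the reactant end of the path at B3LYP-D3(BJ)/def2-SVP in the gas phase. On the same geometries the calculation also gives a barrier of 32.0 kcal/mol in electronic energy above the minimum at the reactant end of the path at ωB97M-V/def2-TZVP//B3LYP-D3(BJ)/def2-SVP in the gas phase.

How far along does the ring-closing bond reach its midpoint of change? By the computed bond orders, C3-N2 is half changed at 45% of the stretch of the path in which the bonds change.

I move on to the product end. What I watch is again the distance between C3 and N2, and with it the energy that remains above the starting minimum. The calculation finds that at 97% of the stretch of the path in which the bonds change the electronic energy at B3LYP-D3(BJ)/def2-SVP in the gas phase is 9.0 kcal/mol above the minimum at the reactant end of the path, with C3-N2 at 1.58 Å (bond order 0.94).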